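At the reactant end of the path, every bond of the two molecules is as drawn on the left of this reaction: `C[C:8](C)=[N+:6]=[N-:2].CN(C)[C:9]#[N:7]>>CN(C)[C:9]1=[N:7][N:2]=[N:6][C:8]1(C)C`. As drawn, from left to right, this step is a 1,3-dipolar cycloaddition of a diazo compound to a cyano group. The diazo compound has three reacting atoms: C8, which bears two methyl groups, is double-bonded to N6, the atom with the formal positive charge, and N6 is double-bonded to the terminal N2, the atom with the formal negative charge. The cyano group is a triple bond between C9, which bears the dimethylamino group, and the terminal N7.

In the drawn product these atoms make up a ring of five, linked in the sequence C8, C9, N7, N2, N6, and the formal charges are gone. Two bonds form, C8-C9 and N2-N7. The labels show which ends meet: the carbon of the diazo compound, C8, is joined to the carbon of the cyano group, C9, and the terminal nitrogen N2 to the nitrogen N7. N6 takes part in neither new bond and stands between C8 and N2 in the ring. C8-N6 drops to a single bond. C9-N7 stands as a double bond in the ring. C8 ends as a saturated ring carbon, with four single bonds: to its two methyl groups, to C9 and to N6.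

The drawings leave open how much energy the route costs and how far the bonds have come at its highest point. The calculation supplies the route, and two conventions apply to it. The setting, unless another is named: electronic energy, B3LYP-D3(BJ)/def2-SVP, the gas phase, with a barrier measured from the complex of the two partners. Bond orders are Wiberg bond orders in the IAO basis.

The atoms to look at along the path are two pairs, C8 with C9 and N2 with N7. 23% into the stretch of the path in which the bonds change, the electronic energy at B3LYP-D3(BJ)/def2-SVP in the gas phase stands at 22.4 kcal/mol above the complex of the two partners; C8-C9 is 2.37 Å long (bond order 0.18), N2-N7 is 2.41 Å long (0.12).

Where does the transition state lie in that stretch? 38% of the stretch of the path in which the bonds change lies before the transition state. How high does it stand? The calculation gives a barrier of 24.8 kcal/mol above the complex of the two partners, in electronic energy at B3LYP-D3(BJ)/def2-SVP in the gas phase. Beside that stands a barrier of 25.0 kcal/mol above the complex of the two partners, in electronic energy at ωB97M-V/def2-TZVP//B3LYP-D3(BJ)/def2-SVP in the gas phase. How far have the two forming bonds come at this saddle point? The two forming bonds have made 30% of their change in bond order at the transition state, on average: by that measure (under 40% early, over 60% late) it is early; where it lies on the way, in per cent of the stretch, is another measure. The path runs in one stage.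

Then the bonds to look at are C8-C9 and N2-N7. 49% into the stretch of the path in which the bonds change, the electronic energy at B3LYP-D3(BJ)/def2-SVP in the gas phase stands at 22.9 kcal/mol above the complex of the two partners; C8-C9 is 2.02 Å long (bond order 0.52), N2-N7 is 2.16 Å long (0.40). The point at 49% of that stretch is not the path's end: its energy stands 41.4 kcal/mol above the minimum at the product end of the path. The calculation finds a -18.5 kcal/mol reaction energy between the minima at the two ends of the path, in electronic energy at B3LYP-D3(BJ)/def2-SVP in the gas phase.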